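`[Pd:5]<-1(<-[CH2:6]=[CH:2]1C(=O)OC)([c:3]1cc2nc(C(O)(C)C)[nH]c2cc1C(F)(F)F)(<-[C:1]1N(C=CN1c1c(cc(C)cc1C)C)c1c(cc(cc1C)C)C)[Br:4]`

A: The organic partner is a benzimidazole, bound to Pd5 through C3, with a trifluoromethyl group on the carbon beside C3 and a hydroxyisopropyl group on the carbon between its nitrogens. Pd5 also holds methyl acrylate through C2 and C6, with the ester on C2. Here is the step: `[Pd:5]<-1(<-[CH2:6]=[CH:2]1C(=O)OC)([c:3]1cc2nc(C(O)(C)C)[nH]c2cc1C(F)(F)F)(<-[C:1]1N(C=CN1c1c(cc(C)cc1C)C)c1c(cc(cc1C)C)C)[Br:4]>>[Pd:5]<-12([Br:4])(<-[C:1]3N(C=CN3c3c(cc(cc3C)C)C)c3c(C)cc(C)cc3C)<-[cH]3c4c(cc(C(F)(F)F)[c:3]13[CH2:6][C@H:2]2C(=O)OC)[nH]c(C(C)(O)C)n4`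

B: Which kind of step is it?

A: The change drawn is an insertion of an alkene into a bond between palladium and an aryl carbon.

B: What else sits on the metal?

A: In the starting complex Pd5 carries a dimesityl imidazolylidene carbene and bromide.

B: Where do the figures come from?

A: The source of structures and energies is a neural network potential named OrbMol v2.

B: Which atoms change partners?

A: In the drawing C3-C6 forms while Pd5-C6 breaks and Pd5-C3 loosens. The remaining steps of the cycle were not computed.

B: How are the ligands arranged?

A: At the start C3 stands across Pd5 from Br4, at the end C2 from C1, and no rearranged form was calculated. At the start the alkene already lies near the plane of the other ligands, and the cost of turning it from an upright form is not counted.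

B: What fills the site at the end?

A: At the end the ring that moved is held side-on by Pd5, through C3 and a neighbouring carbon, drawn as two arrows.

B: The forecaster saw the drawing, the kind of step, the method and a note on the starting form, and no number. The forecaster took the carbene opposite the alkene for a very strong donor that held the alkene loosely and left it ready to insert, though its mesityl wings crowded the site. The forecaster judged that bromide opposite C3 kept the complex neutral and electron-rich, which put the barrier above that of a cationic analogue, yet still moderate. The trifluoromethyl group seemed to make the aryl a poorer migrating group, while turning the ring out of the coordination plane and letting its π-system support the metal looked helpful. The ester, the forecaster reasoned, made terminal C6 the electrophilic site and left palladium on C2 in a stabilised alkyl bond. The forecaster judged that trading π and metal-aryl bonds for carbon-carbon and metal-alkyl sigma bonds was clearly downhill, with the gain limited by ring strain and weak side-on contact at the vacant site. The saddle point was pictured as early to central, with the metal-aryl bond stretched only slightly.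

A: How does the new bond form?

B: C3-C6 is 2.72 Å at the start, 1.95 Å in the transition structure and 1.52 Å at the end. Pd5-C3 moves from 2.03 Å at the start to 2.13 Å at the saddle.

A: What happens at the alkene carbons?

B: Pd5-C6 passes from 2.34 Å at the start to 2.30 Å in the transition structure and to 2.77 Å at the end. At the start C2-C6 is 1.36 Å, at the transition state 1.43 Å, at the end 1.52 Å. Pd5-C2 goes from 2.12 Å at the saddle to 2.06 Å at the end.

A: And the forecast saddle point?

B: On C3-C6 in the transition structure the forecaster gave 2.03 Å, which is 0.08 Å too long. The guess for Pd5-C3 in the transition state, 2.11 Å, was 0.02 Å too short.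

A: What of the energies?

B: OrbMol v2 was fitted to ωB97M-V/def2-TZVPD, and a small network trained at that level on similar steps corrected the electronic energies. The angle C3-Pd5-C2 is 104° at the start and 87° in the transition state. Counting starts at the starting minimum, in gas-phase electronic energy. The step faces a barrier that comes to 13.1 kcal/mol. The path began from one starting conformer. The second minimum sits 11.3 kcal/mol below the first.

A: And the forecast energies?

B: On the barrier the forecaster gave 17.0 kcal/mol, which is 3.9 kcal/mol too high. On end minus start the forecaster gave -10.0 kcal/mol, which is 1.3 kcal/mol too high.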